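`C[N+:5]([B-:4](F)(F)[CH2:3][C:2](c1cccc(C#N)c1)=[CH2:9])=[CH2:8]>>C[N:5]([B:4](F)F)[CH2:8][CH2:9][C:2](c1cccc(C#N)c1)=[CH2:3]`

`C[N+:5]([B-:4](F)(F)[CH2:3][C:2](c1ccccc1Cl)=[CH2:9])=[CH2:8]>>C[N:5]([B:4](F)F)[CH2:8][CH2:9][C:2](c1ccccc1Cl)=[CH2:3]`

Taken from left to right as drawn, each of the two reactions is a transfer of the allyl group from boron to the imine carbon within the adduct of an allylborane with an imine, over a ring of six, giving an aminoborane.

The single change between the two structures is the group on C2: a 3-cyanophenyl ring in the 3-cyanophenyl member, a 2-chlorophenyl ring in the 2-chlorophenyl member. Left-hand side of each reaction: one molecule with two formal charges, positive on N5 and negative on B4. B4 carries two fluorines and is bonded to N5 and C3. N5 carries a methyl group and has a double bond to C8, a methylene end. C3 is a methylene joined to C2, and C2 has a double bond to C9, a second methylene end. Right-hand side of each: one neutral molecule, with N5 bonded to its methyl group, to B4 and to C8, and a chain N5, C8, C9, C2. The bond changes are the same in both reactions. C9-C8 is the new bond, and C3-B4 is gone. C2-C3 rises to a double bond, C9-C2 drops to a single bond, and N5-C8 drops to a single bond, which leaves C3 as the methylene end on C2. The changed group sits on C2 on both sides, directly on an atom whose bonds change. Inside that group, the cyano group stands two ring bonds away from the ring carbon bonded to C2, and the chlorine stands on the ring carbon next to that one.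

A reaction energy is, for both members, the difference between the reactant and the product, each at its lowest located minimum, left-hand side subtracted from right-hand side; the four numbers rest on the structures optimised at B3LYP-D3(BJ)/def2-SVP; the four reaction energies are electronic energies, computed for the gas phase; a difference of 1.0 kcal/mol or less is too close to call; above that, the lower reaction energy is the more negative or less positive one.

For the reaction energy at B3LYP/def2-SVP the calculation returns -23.4 kcal/mol for the 3-cyanophenyl member and -24.8 kcal/mol for the 2-chlorophenyl member, so that the 2-chlorophenyl member lies 1.4 kcal/mol lower.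

At B3LYP-D3(BJ)/def2-SVP the reaction energy of the 3-cyanophenyl member is -24.0 kcal/mol and that of the 2-chlorophenyl member -24.7 kcal/mol; with a difference of 0.7 kcal/mol no lower member is named.

The difference, the 2-chlorophenyl member's reaction energy less the 3-cyanophenyl member's, is what a formal exchange would cost or give: the 2-chlorophenyl member's reaction forwards together with the 3-cyanophenyl member's backwards.

Between B3LYP/def2-SVP and B3LYP-D3(BJ)/def2-SVP the shifts in reaction energy are -0.6 kcal/mol for the 3-cyanophenyl member, +0.1 kcal/mol for the 2-chlorophenyl member; the difference reads -1.4 kcal/mol at B3LYP/def2-SVP and -0.7 kcal/mol at B3LYP-D3(BJ)/def2-SVP and so changes by 0.7 kcal/mol.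

From 134 reactions of this class 182 pairs were formed and counted: a reaction energy shifts by 0.6 kcal/mol in the median, a difference by 0.6 kcal/mol (sizes only); eight in ten differences change by 1.5 kcal/mol at most; ranking is possible at B3LYP/def2-SVP for 123 pairs: at B3LYP-D3(BJ)/def2-SVP the ranking comes out the same in 85, opposite in 3, too close to call in 35; the pairs counted for the class include this pair.

Looking ahead to the next pair of this class, take the difference as it stands at B3LYP/def2-SVP and use that value at B3LYP-D3(BJ)/def2-SVP: eight pairs out of ten stay within 1.5 kcal/mol; of the 123 ranked pairs the ranking survives in 85; here the difference is no steadier than a single reaction energy, whose median shift is 0.6 kcal/mol against 0.6 kcal/mol; the 1.5 kcal/mol reflects how the differences scatter, not how accurate either level is.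

In this pair the difference changes by 0.7 kcal/mol, within the rule's 1.5 kcal/mol; the 2-chlorophenyl member lies lower at B3LYP/def2-SVP, while at B3LYP-D3(BJ)/def2-SVP no lower member can be named.

How often such an estimate holds was counted on some computed cases of the class; for further cases it may hold less often.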